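Here is the step for today, as drawn: `C/[N:6]=[CH:5]/[CH:1]=[C:4](/c1ccc(F)cc1)[CH3:3]>>C[NH:6]/[CH:5]=[CH:1]\[C:4](c1ccc(F)cc1)=[CH2:3]`.

Which bonds have to be made and broken? H3-N6 forms and H3-C3 breaks: the hydrogen H3 leaves the methyl carbon C3 and becomes attached to the nitrogen N6. Now walk along the chain between those two atoms. C3-C4 rises to a double bond, C4-C1 drops to a single bond, C1-C5 rises to a double bond, and C5-N6 drops to a single bond. The fluorinated ring stays on C4, and the methyl group stays on N6.

As drawn, from left to right, this step is a [1,5] sigmatropic shift of hydrogen from a methyl group, cis to the imine carbon and facing the lone pair of nitrogen, to the nitrogen of a 1-azadiene, giving a dienamine.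

Where do the structures of the path come from? The saddle point and the minima on both sides were optimised at B3LYP-D3(BJ)/def2-SVP, and every other level you meet today is a single point on those same structures. Two questions are open. How high is the barrier at each level? And how far apart are the two ends of the path?

One convention before the numbers: unless something else is named, an energy here is an electronic energy at B3LYP-D3(BJ)/def2-SVP in the gas phase and a barrier is counted from the reactant at its lowest located minimum.

Take the levels by name, one functional after another and, within each, one basis set after another. The optimisation itself yields a 27.1 kcal/mol barrier at B3LYP-D3(BJ)/def2-SVP in the gas phase, in electronic energy, above the reactant at its lowest located minimum. Keep those structures and take the first single point: you get a 29.6 kcal/mol barrier at B3LYP-D3(BJ)/def2-TZVP//B3LYP-D3(BJ)/def2-SVP in the gas phase, in electronic energy, above the reactant at its lowest located minimum. What does the second single point give? It gives a 32.5 kcal/mol barrier at M06-2X/6-31G(d)//B3LYP-D3(BJ)/def2-SVP in the gas phase, in electronic energy, above the reactant at its lowest located minimum. The third single point gives a 30.4 kcal/mol barrier at M06-2X/6-311+G(d,p)//B3LYP-D3(BJ)/def2-SVP in the gas phase, in electronic energy, above the reactant at its lowest located minimum.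

Now turn to the reactant and the product at the two ends of the path, and go through the levels in the same order. The optimisation yields a 3.2 kcal/mol reaction energy at B3LYP-D3(BJ)/def2-SVP in the gas phase, in electronic energy, between the reactant and the product, each at its lowest located minimum. With the first single point, you have a 4.1 kcal/mol reaction energy at B3LYP-D3(BJ)/def2-TZVP//B3LYP-D3(BJ)/def2-SVP in the gas phase, in electronic energy, between the reactant and the product, each at its lowest located minimum. The second single point gives a 7.0 kcal/mol reaction energy at M06-2X/6-31G(d)//B3LYP-D3(BJ)/def2-SVP in the gas phase, in electronic energy, between the reactant and the product, each at its lowest located minimum. And the third? There you read a 3.1 kcal/mol reaction energy at M06-2X/6-311+G(d,p)//B3LYP-D3(BJ)/def2-SVP in the gas phase, in electronic energy, between the reactant and the product, each at its lowest located minimum.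

Back to the saddle point. How large is each shift, set against the level of the optimisation? For the first single point, from B3LYP-D3(BJ)/def2-SVP to B3LYP-D3(BJ)/def2-TZVP//B3LYP-D3(BJ)/def2-SVP the barrier, counted from the reactant at its lowest located minimum, rises by 2.5 kcal/mol; both barriers are in electronic energy in the gas phase. For the second, from B3LYP-D3(BJ)/def2-SVP to M06-2X/6-31G(d)//B3LYP-D3(BJ)/def2-SVP the barrier, counted from the reactant at its lowest located minimum, rises by 5.4 kcal/mol; both barriers are in electronic energy in the gas phase. And for the third, from B3LYP-D3(BJ)/def2-SVP to M06-2X/6-311+G(d,p)//B3LYP-D3(BJ)/def2-SVP the barrier, counted from the reactant at its lowest located minimum, rises by 3.3 kcal/mol; both barriers are in electronic energy in the gas phase.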